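Start with the groups on the atoms that react in `C/[N+:5]([CH2-:4])=[CH:9]\C#N.C[C:3]#[C:8]C#N>>C[N:5]1[CH2:4][C:8](C#N)=[C:3](C)[C@@H:9]1C#N`. A cyano group sits on C9 and another on C8, while a methyl group sits on N5 and another on C3. As drawn, from left to right, this step is a 1,3-dipolar cycloaddition of an azomethine ylide to an alkyne.

The ylide `[CH2-:4]/[N+:5](C)=[CH:9]/C#N` is an open chain of three reacting atoms, C4, N5 and C9. C4 is a methylene end with two hydrogens and a formal negative charge. N5 carries the formal positive charge and its methyl group, and it has a double bond to C9. C9 carries one hydrogen beside its cyano group. The two formal charges cancel, and the molecule as a whole is neutral. The alkyne `C[C:3]#[C:8]C#N` is a short chain: a methyl group on C3, a triple bond from C3 to C8, and a cyano group on C8. Neither alkyne carbon bears a hydrogen.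

Two bonds form in this step. C9-C3 forms between the ylide carbon that holds a cyano group and the alkyne carbon that holds the methyl group. C4-C8 forms between the methylene end and the alkyne carbon that holds the other cyano group. C3-C8 drops to a double bond, and N5-C9 drops to a single bond. The triple bonds of the cyano groups stay as drawn on both sides.

What is new in the product `C[C:3]1=[C:8](C#N)[CH2:4][N:5](C)[C@H:9]1C#N` is a five-membered ring of one nitrogen and four carbons, with a double bond in the ring where the alkyne stood. C9 is now a stereocentre, with four different groups on it.

Electronic energies in the gas phase, barriers from the complex of the two partners; both levels on geometries from B3LYP-D3(BJ)/def2-SVP. At B3LYP-D3(BJ)/def2-SVP the saddle point lies 2.6 kcal/mol below the separated molecules and above the complex to which they first bind, 9.9 kcal/mol below them: the barriers here count from that complex. The depth of the complex is no sharp number here: in a double-zeta basis close partners borrow each other's basis functions, and that lowers both the complex and the transition state by a few kcal/mol against the separated molecules. The barrier of this step: 7.3 kcal/mol at B3LYP-D3(BJ)/def2-SVP; 7.8 kcal/mol at B3LYP-D3(BJ)/def2-TZVP; the move, +0.5 kcal/mol. The 137 steps of its class computed alike show +0.9 kcal/mol in the median for that change, eight of ten between +0.2 kcal/mol and +1.4 kcal/mol: this step lies inside that span. In eight of ten or more of these steps the class's median, added to the barrier at B3LYP-D3(BJ)/def2-SVP, gave the barrier at B3LYP-D3(BJ)/def2-TZVP to within 0.7 kcal/mol: on a next step of the class computed alike allow for that much. For this step too the sum came within the allowance: 8.2 kcal/mol, 0.4 kcal/mol from its barrier at B3LYP-D3(BJ)/def2-TZVP; taken as it is, the barrier at B3LYP-D3(BJ)/def2-SVP misses that at B3LYP-D3(BJ)/def2-TZVP by 0.5 kcal/mol; this step is one of the 137 steps counted.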